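Notes to self on this step. The forecaster could see the structures, the bonds that change, the level and the medium, and it could see no number of the calculation. The step as drawn: `COC(=O)[C:5]1=[C:9](c2ccc([N+](=O)[O-])cc2)[CH2:4][N:3]=[N:6][CH2:7]1>>COC(=O)[C:5]([C:9](c1ccc([N+](=O)[O-])cc1)=[CH2:4])=[CH2:7].[N:3]#[N:6]`. As drawn, from left to right, this step is a retro-Diels-Alder loss of dinitrogen from a 3,6-dihydropyridazine to a diene.

Reading the drawing: the ring has six members. C5 carries the ester group and C9 carries the nitrophenyl group. C4 and C7 are methylene carbons, each joined to one nitrogen of the N6-N3 double bond. When C4-N3 and C7-N6 break, dinitrogen leaves and C4 and C7 become terminal alkene carbons. As drawn, C4-C9 and C5-C7 rise to double bonds, N6-N3 rises to a triple bond, and C9-C5 drops to a single bond.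

The forecaster reasoned that dinitrogen would be a very stable leaving fragment and that the conjugated diene would add to the driving force. It concluded that so strongly exothermic a fragmentation should have an early transition state, with the ring still recognizable. The forecaster reasoned that neither substituent sits directly on a breaking bond and that the two bonds should stretch to similar lengths. It reasoned that C4-N3 should run slightly ahead of C7-N6 and be a little longer at the transition state. The forecaster judged that both would lie near the length of a partly broken carbon-nitrogen bond in a pericyclic fragmentation. The forecaster reasoned that the electron reorganization must build up before the strong dinitrogen bond pays back, and it thought the conjugating substituents would give limited help. It expected a demanding barrier on those grounds.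

Now the calculation, starting with geometry. The baseline is C4-N3 measuring 1.51 Å at the reactant end of the path and C7-N6 measuring 1.50 Å. Next comes C4-N3 measuring 1.96 Å at the transition state. The forecast of 2.10 Å for C4-N3 was 0.14 Å too long, which counts as a hit. Then there is C7-N6 measuring 1.72 Å. The forecast of 2.04 Å for C7-N6 was 0.32 Å too long. Side by side, C7-N6 at the transition state, 1.72 Å, is shorter than C4-N3, 1.96 Å.

How far have the bonds come? The charges are IAO charges and the bond orders are of Wiberg's kind, in the IAO basis, at B3LYP-D3(BJ)/def2-SVP. The breaking pair shows a bond order of 0.51 for C4-N3 at the transition state and a bond order of 0.65 for C7-N6. C4-N3 stands at 46% of its change in bond order, and C7-N6 stands at 32% of its change in bond order. The two breaking bonds have made 39% of their change in bond order on average. In the carbon framework the optimised structure has a bond order of 1.32 for C4-C9, a bond order of 1.22 for C5-C7 and a bond order of 1.44 for C9-C5. The nitrogen pair sits at a bond order of 2.37 for N6-N3. The two methylene ends are worth a look as well: one has C4 with a charge of -0.19 e at the reactant end of the path and C4 with a charge of -0.24 e at the transition state, the other C7 with a charge of -0.19 e at the reactant end of the path and C7 with a charge of -0.18 e at the transition state. For the path as a whole, the calculation has a synchronicity of 0.82 at the transition state. The path runs in one stage. The blind forecast that the transition state would be early holds: the saddle point is early.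

Energies remain. What follows is electronic energy at ωB97M-V/def2-TZVP on geometries from B3LYP-D3(BJ)/def2-SVP in the gas phase wherever nothing else is named, with each barrier counted from the minimum at the reactant end of the path. Over the whole step the calculation arrives at a reaction energy in electronic energy between the minima at the two ends of the path at ωB97M-V/def2-TZVP//B3LYP-D3(BJ)/def2-SVP in the gas phase that comes to -37.8 kcal/mol. The climb to the saddle point is a barrier in electronic energy above the minimum at the reactant end of the path at ωB97M-V/def2-TZVP//B3LYP-D3(BJ)/def2-SVP in the gas phase that comes to 12.5 kcal/mol. The blind forecast of 31.0 kcal/mol for the barrier in electronic energy above the minimum at the reactant end of the path at ωB97M-V/def2-TZVP//B3LYP-D3(BJ)/def2-SVP in the gas phase was 18.5 kcal/mol too high.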